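`C1CC([C@:9](C2CC2)([C:1](=[O:6])[O-:8])[N+:7](=[O:3])[O-:5])C1`

C1-C9 has to break. That is the one bond I must cut, and I find no new bond to make between atoms that stand apart. I write the step out: `C1CC([C@:9](C2CC2)([C:1](=[O:6])[O-:8])[N+:7](=[O:3])[O-:5])C1>>[O:6]=[C:1]=[O:8].C1CC(/[C:9](C2CC2)=[N+:7](/[O-:3])[O-:5])C1`. The step drawn here, read from left to right, is a loss of carbon dioxide from a nitroacetate anion.

Now I read the left side. C9 carries four groups: a four-membered ring, a three-membered ring, the carboxylate carbon C1 and the nitro nitrogen N7. C1 carries O6 by a double bond and O8 by a single bond. O8 holds a negative charge. N7 carries O3 by a double bond and O5 by a single bond. N7 is positive and O5 is negative. That makes one net negative charge.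

Now the right side. O6 and O8 stay on C1. O3 and O5 stay on N7. The link between C1 and C9 is gone, so the molecule has come apart into two fragments. One fragment is neutral carbon dioxide, and O8-C1 rises to a double bond there. The other fragment keeps both rings on C9. C9 now carries three groups: the two rings and N7. C9-N7 rises to a double bond. N7-O3 drops to a single bond. O3 and O5 are both negative, N7 stays positive, and the net negative charge stays on this fragment.

That settles the drawing. Now I fix my terms. The level is B3LYP-D3(BJ)/ma-def2-SVP (with p functions on hydrogen) in a conductor-like polarizable continuum model of water, the energies are given in electronic energy and a barrier is counted from the minimum at the reactant end of the path, unless something else is named; the geometries were optimised in that medium too. By bond order is meant the Wiberg bond order in the IAO basis, by charge the IAO charge.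

I follow the path now, and the bond to watch is C1-C9. At 4% of the stretch of the path in which the bonds change, the electronic energy at B3LYP-D3(BJ)/ma-def2-SVP (with p functions on hydrogen) in a conductor-like polarizable continuum model of water is 3.2 kcal/mol above the minimum at the reactant end of the path, with C1-C9 at 1.63 Å (bond order 0.81). How far along the stretch does C1-C9 reach the middle of its change? C1-C9 has made half of its change by 52% of the stretch of the path in which the bonds change. The path has a single stage.

Where does the transition state lie? The transition state lies at 70% of the stretch of the path in which the bonds change. How high does it stand? The climb comes out as a 14.7 kcal/mol barrier in electronic energy above the minimum at the reactant end of the path at B3LYP-D3(BJ)/ma-def2-SVP (with p functions on hydrogen) in a conductor-like polarizable continuum model of water. Beside it I set a 20.0 kcal/mol barrier in electronic energy above the minimum at the reactant end of the path at ωB97M-V/def2-TZVP//B3LYP-D3(BJ)/ma-def2-SVP (with p functions on hydrogen) in a conductor-like polarizable continuum model of water. How much of its change has the breaking bond made at the transition state? At the transition state the breaking bond stands at 74% of its change in bond order; under 40% counts as early and over 60% as late, so it is late; the per cent of the stretch measures something else, the place on the way.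

I go back to C1-C9 at that point. At 70% of the stretch of the path in which the bonds change, the electronic energy at B3LYP-D3(BJ)/ma-def2-SVP (with p functions on hydrogen) in a conductor-like polarizable continuum model of water is 14.7 kcal/mol above the minimum at the reactant end of the path, with C1-C9 at 2.28 Å (bond order 0.22). From the point at 70% of that stretch the energy has 5.6 kcal/mol yet to fall to the minimum at the product end of the path. The calculation finds a reaction energy that comes to 9.1 kcal/mol in electronic energy between the minima at the two ends of the path at B3LYP-D3(BJ)/ma-def2-SVP (with p functions on hydrogen) in a conductor-like polarizable continuum model of water.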